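On seeing `C=CC[N+:7](=[CH2:1])[O-:3].CC(=O)N[C:5](C)=[CH2:9]>>C=CC[N:7]1[CH2:1][C@@:5](C)(NC(C)=O)[CH2:9][O:3]1`, the forecaster thought that both new bonds would form at once in a single ring closure. The step drawn here, read from left to right, is a 1,3-dipolar cycloaddition of a nitrone to an alkene. Partner A is `C=CC[N+:7](=[CH2:1])[O-:3]`, which bears C1, O3 and N7, and partner B is `[CH2:9]=[C:5](C)NC(C)=O`, which bears C5 and C9. In partner A, N7 carries an allyl group and is bound to C1 and to O3, and C1 is a bare methylene end. In partner B, C5 carries a methyl group and an acetamido group, and C9 is a bare methylene end. In the product, N7, C1, C5, C9 and O3 make up a five-membered ring, and C5 is a quaternary carbon. C1-C5 and O3-C9 are the new bonds, while C5-C9 and C1-N7 each drop to a single bond.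

The forecaster reasoned that C1-C5 would be made at a substituted carbon and would be the longer forming bond at the transition state. The forecaster argued that the oxygen end of a nitrone would form its bond less eagerly. The forecaster reasoned that these two effects would partly cancel. The acetamido nitrogen should feed the double bond and make C9 the electron-rich end. The forecaster reasoned that pairing C9 with O3 would use the polar match only in part. A quaternary centre at C5 should add further cost to the barrier. The forecaster assumed that a count from the pre-reaction complex would find the entropic penalty largely paid. With little charge transfer expected, the transition state should sit roughly midway between the reactants and the product.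

The lengths at the saddle point come first. The optimised structure has C1-C5 measuring 2.14 Å at the transition state. The forecast of 2.25 Å for C1-C5 turned out 0.11 Å too long, which counts as a hit. At the other end of the dipole, the new bond shows O3-C9 measuring 2.07 Å. The forecast of 2.08 Å for O3-C9 turned out 0.01 Å too long, which counts as a hit. The closed ring has C1-C5 measuring 1.55 Å at the product end of the path and O3-C9 measuring 1.43 Å.

How far have the bonds come? Bond orders are Wiberg bond orders in the IAO basis and charges are IAO charges, at B3LYP-D3(BJ)/def2-SVP. The two forming bonds show a C1-C5 bond order of 0.40 at the transition state and an O3-C9 bond order of 0.39. Within the old skeleton of the partners, the calculation has a C1-N7 bond order of 1.35, a C5-C9 bond order of 1.45 and an N7-O3 bond order of 1.21. Expressed as progress, C1-C5 has made 42% of its change in bond order, and O3-C9 has made 41% of its change in bond order. The two forming bonds have made 41% of their change in bond order on average. At the transition state, C1-C5 and O3-C9 are about equally far along. The two forming bonds share a synchronicity of 0.98 at the transition state. The blind forecast that the transition state would be central holds: the transition state is central. The path has a single stage.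

The frontier orbitals of the separate partners are the next matter. Partner A has the HOMO of partner A at -6.1 eV at B3LYP-D3(BJ)/def2-SVP and the LUMO of partner A at -0.7 eV at B3LYP-D3(BJ)/def2-SVP. Partner B has the HOMO of partner B at -6.1 eV at B3LYP-D3(BJ)/def2-SVP and the LUMO of partner B at -0.2 eV at B3LYP-D3(BJ)/def2-SVP. Between the two, the gap from the HOMO of partner A to the LUMO of partner B at B3LYP-D3(BJ)/def2-SVP, 5.9 eV, is larger than the gap from the HOMO of partner B to the LUMO of partner A at B3LYP-D3(BJ)/def2-SVP, 5.5 eV.

Energies are the last question. The setting, unless another is named: free energy (low modes after Grimme, 1 M), ωB97M-V/def2-TZVP//B3LYP-D3(BJ)/def2-SVP, the gas phase, with a barrier measured from the complex of the two partners. The whole step carries a reaction energy of -17.9 kcal/mol between the minima at the two ends of the path, in free energy (low modes after Grimme, 1 M) at ωB97M-V/def2-TZVP//B3LYP-D3(BJ)/def2-SVP in the gas phase. The climb to the transition state amounts to a barrier of 25.4 kcal/mol above the complex of the two partners, in free energy (low modes after Grimme, 1 M) at ωB97M-V/def2-TZVP//B3LYP-D3(BJ)/def2-SVP in the gas phase. The blind forecast of 23.0 kcal/mol for the barrier in free energy (low modes after Grimme, 1 M) above the complex of the two partners at ωB97M-V/def2-TZVP//B3LYP-D3(BJ)/def2-SVP in the gas phase turned out 2.4 kcal/mol too low.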